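What can be trusted before any energy is known? Only the structures. In `CC/[CH:6]=[N+:8](/C)[O-:2]` C6 carries an ethyl group and a hydrogen, N8 carries a methyl group and the positive formal charge, and O2 sits on N8 with the negative formal charge. In `C[Se][CH:1]=[CH2:5]` C1 carries the methylseleno group and C5 is a bare methylene end. The whole step is drawn as `CC/[CH:6]=[N+:8](/C)[O-:2].C[Se][CH:1]=[CH2:5]>>CC[C@@H:6]1[N:8](C)[O:2][C@H:1]([Se]C)[CH2:5]1`.

The step drawn here, read from left to right, is a 1,3-dipolar cycloaddition of a nitrone to an alkene.

Which bonds must change? C6-C5 forms and O2-C1 forms, and these two new bonds close a ring of five atoms. C6-N8 drops to a single bond, and C5-C1 drops to a single bond. The transition state in question is the exo one, with methylseleno as the reference group.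

What could be guessed from this alone? The forecaster reasoned that the methylseleno group should make the alkene more nucleophilic toward the nitrone. The forecaster expected a barrier somewhat below that of an unactivated alkene. The forecaster argued that trading two pi bonds for two sigma bonds should release energy. It expected the weak nitrogen-oxygen bond left in the ring to temper this.

A sceptic first asks what a barrier is counted in: unless something else is named, barriers are counted from the separated molecules and given in electronic energy, in the gas phase, at ωB97M-V/def2-TZVP//B3LYP-D3(BJ)/def2-SVP. The calculation arrives at a barrier that comes to 12.4 kcal/mol in electronic energy above the separated molecules at ωB97M-V/def2-TZVP//B3LYP-D3(BJ)/def2-SVP in the gas phase. The blind forecast of 12.0 kcal/mol for the barrier in electronic energy above the separated molecules at ωB97M-V/def2-TZVP//B3LYP-D3(BJ)/def2-SVP in the gas phase lies 0.4 kcal/mol under the calculated value and counts as a hit.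

But is bare electronic energy the right quantity? Once zero-point energy enters, the step shows a barrier that comes to 13.7 kcal/mol in electronic energy with zero-point energy above the separated molecules at ωB97M-V/def2-TZVP//B3LYP-D3(BJ)/def2-SVP in the gas phase. Enthalpy brings a barrier that comes to 13.2 kcal/mol in enthalpy above the separated molecules at ωB97M-V/def2-TZVP//B3LYP-D3(BJ)/def2-SVP in the gas phase. Free energy is a further question, and the harmonic treatment yields a barrier that comes to 26.5 kcal/mol in free energy (harmonic, 1 atm) above the separated molecules at ωB97M-V/def2-TZVP//B3LYP-D3(BJ)/def2-SVP in the gas phase. Treating the low modes after Grimme leads to a barrier that comes to 27.2 kcal/mol in free energy (low modes after Grimme, 1 atm) above the separated molecules at ωB97M-V/def2-TZVP//B3LYP-D3(BJ)/def2-SVP in the gas phase.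

What reference lies behind a free energy? The standard state fixes the concentration of each dissolved species to which its free energy is referred. With that reference, the harmonic treatment yields a barrier that comes to 24.6 kcal/mol in free energy (harmonic, 1 M) above the separated molecules at ωB97M-V/def2-TZVP//B3LYP-D3(BJ)/def2-SVP in the gas phase. The low-mode treatment then yields a barrier that comes to 25.3 kcal/mol in free energy (low modes after Grimme, 1 M) above the separated molecules at ωB97M-V/def2-TZVP//B3LYP-D3(BJ)/def2-SVP in the gas phase.

How much hangs on the method? The barrier in electronic energy above the separated molecules in the gas phase, always with the saddle point and the minima on both sides as optimised at B3LYP-D3(BJ)/def2-SVP, comes to 7.0 kcal/mol at B3LYP-D3(BJ)/def2-SVP, 6.4 kcal/mol at B3LYP-D3(BJ)/6-31G(d), 12.1 kcal/mol at B3LYP-D3(BJ)/def2-TZVP and 12.4 kcal/mol at ωB97M-V/def2-TZVP. In electronic energy in the gas phase, the change from B3LYP-D3(BJ)/def2-SVP to B3LYP-D3(BJ)/6-31G(d)//B3LYP-D3(BJ)/def2-SVP moves the barrier, counted from the separated molecules, by 0.6 kcal/mol: the two values count as about the same. For the other basis set, in electronic energy in the gas phase, the change from B3LYP-D3(BJ)/def2-SVP to B3LYP-D3(BJ)/def2-TZVP//B3LYP-D3(BJ)/def2-SVP raises the barrier, counted from the separated molecules, by 5.1 kcal/mol.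

What does a surrounding medium do? Going from the gas phase to a conductor-like polarizable continuum model of acetonitrile at B3LYP-D3(BJ)/def2-SVP, in electronic energy, raises the barrier, counted from the separated molecules, by 3.7 kcal/mol, and going from the gas phase to the SMD (solvation model based on density) continuum model of acetonitrile at B3LYP-D3(BJ)/def2-SVP, in electronic energy, raises the barrier, counted from the separated molecules, by 3.0 kcal/mol. Toluene is the other case: going from the gas phase to a conductor-like polarizable continuum model of toluene at B3LYP-D3(BJ)/def2-SVP, in electronic energy, raises the barrier, counted from the separated molecules, by 2.1 kcal/mol, and going from the gas phase to the SMD (solvation model based on density) continuum model of toluene at B3LYP-D3(BJ)/def2-SVP, in electronic energy, raises the barrier, counted from the separated molecules, by 1.9 kcal/mol.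

Where does the step lead? The path has a -26.4 kcal/mol reaction energy in electronic energy between the minima at the two ends of the path at ωB97M-V/def2-TZVP//B3LYP-D3(BJ)/def2-SVP in the gas phase. The geometry's own method has a -20.4 kcal/mol reaction energy in electronic energy between the minima at the two ends of the path at B3LYP-D3(BJ)/def2-SVP in the gas phase. The separated molecules have a -33.2 kcal/mol reaction energy in electronic energy between the separate, relaxed molecules of the two sides at ωB97M-V/def2-TZVP//B3LYP-D3(BJ)/def2-SVP in the gas phase. The blind forecast of -30.0 kcal/mol for the reaction energy in electronic energy between the separate, relaxed molecules of the two sides at ωB97M-V/def2-TZVP//B3LYP-D3(BJ)/def2-SVP in the gas phase lies 3.2 kcal/mol over the calculated value.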